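Start with the groups at the reacting atoms. In the ylide `C/[N+:3]([CH2-:7])=[CH:9]/C#N`, C9 carries a cyano group and one hydrogen, N3 carries a methyl group, and C7 is a methylene end with two hydrogens. In the alkene `CC(=O)[C:2](C)=[CH2:1]`, C2 carries an acetyl group and a methyl group, and C1 is a methylene end with two hydrogens. The product is `CC(=O)[C@:2]1(C)[C@@H:9](C#N)[N:3](C)[CH2:7][CH2:1]1`. The step drawn here, read from left to right, is a 1,3-dipolar cycloaddition of an azomethine ylide to an alkene.

The ylide is drawn as an open chain of C7, N3 and C9, with a positive charge on N3 and a negative charge on C7. The alkene is a ketone whose carbon-carbon double bond is joined directly to the carbonyl carbon. The product is a neutral molecule with a five-membered ring that holds one nitrogen atom. On the product side, C9-C2 forms between the cyano-bearing carbon of the ylide and the acetyl-bearing carbon of the alkene, and C7-C1 forms between the two methylene ends. C2-C1 drops to a single bond. The carbon-nitrogen double bond of the ylide is drawn single in the product, and both formal charges are gone. In the product, C2 is bonded to four carbon atoms, and C9 is bonded to N3, C2, the cyano carbon and a hydrogen; both are drawn as stereocentres.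

One set of geometries, optimised at B3LYP-D3(BJ)/def2-SVP, serves both levels; the comparison is of electronic energies in the gas phase; a reaction energy is the difference between the separate, relaxed molecules of the two sides. This step's reaction energy is -44.3 kcal/mol at B3LYP/def2-SVP and -54.1 kcal/mol at B3LYP-D3(BJ)/def2-SVP: a shift of -9.8 kcal/mol. Over 449 counted steps of this class, the shift has its median at -8.0 kcal/mol; -9.3 kcal/mol to -6.5 kcal/mol holds eight of ten; this step is among those counted and lies under that span. With a further step of this class in hand, take 8.0 kcal/mol off the value at B3LYP/def2-SVP, and the result estimates that step's reaction energy at B3LYP-D3(BJ)/def2-SVP, allowing 1.5 kcal/mol (how far that span reaches from its median); that margin is on the change of level alone. This step by the rule: -44.3 kcal/mol less 8.0 kcal/mol comes to -52.3 kcal/mol; the value computed at B3LYP-D3(BJ)/def2-SVP is -54.1 kcal/mol; the difference, 1.8 kcal/mol, is outside the margin.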